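`COc1ccccc1[C@:1]1(C)[CH2:2][N:4](C)[C:6]1=O`

The bonds to name are C1-C6 and C2-N4, and both break in `COc1ccccc1[C@:1]1(C)[CH2:2][N:4](C)[C:6]1=O>>COc1ccccc1[C:1](C)=[CH2:2].C[N:4]=[C:6]=O`. Between atoms that start apart, nothing new is made: C1-C2 rises to a double bond, and N4-C6 rises to a double bond. C1 carries a methyl group and the methoxyphenyl ring, N4 carries a methyl group, and C6 carries the carbonyl oxygen. The reactant holds a ring of four atoms, and opening it leaves two molecules.

The step drawn here, read from left to right, is a [2+2] cycloreversion of a beta-lactam to an alkene and an isocyanate.

What has to be known before anyone quotes a barrier for this? One saddle point can carry several correct numbers, so a sceptic asks which energy is meant and from which zero. For the count, what follows is electronic energy at ωB97M-V/def2-TZVP on geometries from B3LYP-D3(BJ)/def2-SVP in the gas phase, with each barrier counted from the reactant at its lowest located minimum, wherever nothing else is named.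

How high, then, is the saddle point? The step faces a barrier that comes to 61.5 kcal/mol above the reactant at its lowest located minimum, in electronic energy at ωB97M-V/def2-TZVP//B3LYP-D3(BJ)/def2-SVP in the gas phase.

That figure leaves the vibrations out of account. What happens once they are counted? Here the calculation finds a barrier that comes to 58.2 kcal/mol above the reactant at its lowest located minimum, in electronic energy with zero-point energy at ωB97M-V/def2-TZVP//B3LYP-D3(BJ)/def2-SVP in the gas phase.

The next question concerns heat. The enthalpy of activation is the enthalpy of the transition state minus that of the reactant, which is the electronic energy with zero-point energy, thermal energy and the pressure-volume term included. That quantity appears as a barrier that comes to 58.6 kcal/mol above the reactant at its lowest located minimum, in enthalpy at ωB97M-V/def2-TZVP//B3LYP-D3(BJ)/def2-SVP in the gas phase.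

What of free energy? The step now has a barrier that comes to 56.7 kcal/mol above the reactant at its lowest located minimum, in free energy (harmonic, 1 atm) at ωB97M-V/def2-TZVP//B3LYP-D3(BJ)/def2-SVP in the gas phase.

Does the treatment of the low modes matter? The answer comes as a barrier that comes to 57.5 kcal/mol above the reactant at its lowest located minimum, in free energy (low modes after Grimme, 1 atm) at ωB97M-V/def2-TZVP//B3LYP-D3(BJ)/def2-SVP in the gas phase.

Does the standard state touch these figures? Moved to the other standard state, the harmonic figure stands as a barrier that comes to 56.7 kcal/mol above the reactant at its lowest located minimum, in free energy (harmonic, 1 M) at ωB97M-V/def2-TZVP//B3LYP-D3(BJ)/def2-SVP in the gas phase. The figure with treated low modes stands as a barrier that comes to 57.5 kcal/mol above the reactant at its lowest located minimum, in free energy (low modes after Grimme, 1 M) at ωB97M-V/def2-TZVP//B3LYP-D3(BJ)/def2-SVP in the gas phase.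

And the correction itself, taken at the level of the geometries? At B3LYP-D3(BJ)/def2-SVP in the gas phase, free energy (harmonic, 1 atm) in place of electronic energy lowers the barrier, counted from the reactant at its lowest located minimum, by 4.8 kcal/mol.

One question remains: from where is the count made? The reactant is a single molecule, so the count starts from that one molecule. Its path also begins at a minimum of its own, and from there the calculation reports a barrier that comes to 61.5 kcal/mol above the minimum at the reactant end of the path, in electronic energy at ωB97M-V/def2-TZVP//B3LYP-D3(BJ)/def2-SVP in the gas phase.

Where does the step lead? The step has a 14.6 kcal/mol reaction energy between the minima at the two ends of the path, in electronic energy at ωB97M-V/def2-TZVP//B3LYP-D3(BJ)/def2-SVP in the gas phase. The path shows an 11.7 kcal/mol reaction energy between the minima at the two ends of the path, in electronic energy at B3LYP-D3(BJ)/def2-SVP in the gas phase.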